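`C1C[N+:4]([O-:3])=[CH:5]C1.C[C:8]#[C:9]C1CCC1`

I have to make two bonds, C5-C8 and O3-C9, in `C1C[N+:4]([O-:3])=[CH:5]C1.C[C:8]#[C:9]C1CCC1>>C[C:8]1=[C:9](C2CCC2)[O:3][N:4]2CCC[C@H:5]21`. As drawn, I have to break none outright.

As drawn, from left to right, this step is a 1,3-dipolar cycloaddition of a nitrone to an alkyne.

I start with the left side. In `[O-:3][N+:4]1=[CH:5]CCC1`, N4 sits in a ring of five atoms. It carries the positive formal charge, holds O3 with its negative formal charge, and is double-bonded to C5. In `C[C:8]#[C:9]C1CCC1`, C8 bears a methyl group and C9 bears a cyclobutyl ring.

Now the right side. C5-N4 drops to a single bond. C8-C9 is triple on the left and double on the right. In `C[C:8]1=[C:9](C2CCC2)[O:3][N:4]2CCC[C@@H:5]12`, the atoms O3, N4, C5, C8 and C9 make up a new ring, and C5 still carries a hydrogen, with its stereocentre as drawn.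

The saddle point and the minima on both sides were optimised at B3LYP-D3(BJ)/def2-SVP. At that saddle point the reacting atoms form a ring of five atoms. Every other level is a single point on those geometries. I have two questions. How high is the barrier at each level? How far does each value stand from the value at the geometry's own level?

The level is B3LYP-D3(BJ)/def2-SVP in the gas phase, the energies are given in electronic energy and a barrier is counted from the separated molecules, unless something else is named.

I begin at the geometry's own level, where the calculation finds a 9.7 kcal/mol barrier in electronic energy above the separated molecules at B3LYP-D3(BJ)/def2-SVP in the gas phase. I take the other levels by name, one functional after another. My next entry is an 8.7 kcal/mol barrier in electronic energy above the separated molecules at PBE0-D3(BJ)/def2-SVP//B3LYP-D3(BJ)/def2-SVP in the gas phase. Keeping that functional and taking the other basis set, I note a 13.1 kcal/mol barrier in electronic energy above the separated molecules at PBE0-D3(BJ)/def2-TZVP//B3LYP-D3(BJ)/def2-SVP in the gas phase. Another functional comes next, with a 16.5 kcal/mol barrier in electronic energy above the separated molecules at M06-2X/def2-TZVP//B3LYP-D3(BJ)/def2-SVP in the gas phase. My final single point yields a 15.4 kcal/mol barrier in electronic energy above the separated molecules at ωB97X-D/6-311+G(d,p)//B3LYP-D3(BJ)/def2-SVP in the gas phase.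

Now I turn to the two ends of the step. I commit to the same order. The computed value at the geometry's own level is a reaction energy of -48.0 kcal/mol in electronic energy between the separate, relaxed molecules of the two sides at B3LYP-D3(BJ)/def2-SVP in the gas phase. I write down a reaction energy of -54.8 kcal/mol in electronic energy between the separate, relaxed molecules of the two sides at PBE0-D3(BJ)/def2-SVP//B3LYP-D3(BJ)/def2-SVP in the gas phase. Beside it goes a reaction energy of -48.5 kcal/mol in electronic energy between the separate, relaxed molecules of the two sides at PBE0-D3(BJ)/def2-TZVP//B3LYP-D3(BJ)/def2-SVP in the gas phase. Then I have a reaction energy of -45.7 kcal/mol in electronic energy between the separate, relaxed molecules of the two sides at M06-2X/def2-TZVP//B3LYP-D3(BJ)/def2-SVP in the gas phase. My list closes with a reaction energy of -46.9 kcal/mol in electronic energy between the separate, relaxed molecules of the two sides at ωB97X-D/6-311+G(d,p)//B3LYP-D3(BJ)/def2-SVP in the gas phase.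

Back to the barriers, and to my second question. I go through the levels once again.

With B3LYP-D3(BJ)/def2-SVP as the reference, PBE0-D3(BJ)/def2-SVP//B3LYP-D3(BJ)/def2-SVP moves the barrier, counted from the separated molecules, by no more than 1.0 kcal/mol, in electronic energy in the gas phase: the two values count as about the same.

Next, with B3LYP-D3(BJ)/def2-SVP as the reference, PBE0-D3(BJ)/def2-TZVP//B3LYP-D3(BJ)/def2-SVP gives a barrier, counted from the separated molecules, that is 3.4 kcal/mol higher, in electronic energy in the gas phase.

Then, with B3LYP-D3(BJ)/def2-SVP as the reference, M06-2X/def2-TZVP//B3LYP-D3(BJ)/def2-SVP gives a barrier, counted from the separated molecules, that is 6.8 kcal/mol higher, in electronic energy in the gas phase.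

And for the remaining level, with B3LYP-D3(BJ)/def2-SVP as the reference, ωB97X-D/6-311+G(d,p)//B3LYP-D3(BJ)/def2-SVP gives a barrier, counted from the separated molecules, that is 5.7 kcal/mol higher, in electronic energy in the gas phase.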